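`C=C[C:5]#[N+:1][O-:6].N#CC[N:4]=[CH2:2]`

The ring of atoms in which the bonds change holds five reacting atoms at the saddle point, C5, N1, O6, C2 and N4, in the reaction `C=C[C:5]#[N+:1][O-:6].N#CC[N:4]=[CH2:2]>>C=C[C:5]1=[N:1][O:6][CH2:2][N:4]1CC#N`. As drawn, from left to right, this step is a 1,3-dipolar cycloaddition of a nitrile oxide to an imine.

The nitrile oxide is `C=C[C:5]#[N+:1][O-:6]`. Its three reacting atoms form a chain from C5 through N1 to O6. C5 is joined to N1 by a triple bond, N1 bears a formal positive charge, and O6, bonded to N1 alone, bears a formal negative charge. C5 has one further neighbour, a vinyl group, whose carbon-carbon double bond lies outside the reacting atoms and stands unchanged from left to right. The imine is `N#CC[N:4]=[CH2:2]`. Its two reacting atoms are C2 and N4, linked by a double bond. C2 is a methylene end with two hydrogens and no other substituent. N4 carries a cyanomethyl group, in which a methylene carbon links N4 to a cyano group, and this group also stands unchanged from left to right.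

Two bonds form. C5-N4 joins the carbon end of the nitrile oxide to the nitrogen of the imine, and O6-C2 joins the oxygen end of the nitrile oxide to the methylene end of the imine. C5-N1 drops to a double bond, and N4-C2 drops to a single bond. The product is `C=C[C:5]1=[N:1][O:6][CH2:2][N:4]1CC#N`, a five-membered ring of two carbons, two nitrogens and one oxygen, with the vinyl group on C5, the cyanomethyl group on N4, and the formal charges of N1 and O6 gone.

Counted from the separated molecules; in this class two molecules meet at the saddle point; all at B3LYP-D3(BJ)/def2-SVP, geometries and harmonic frequencies too, as ideal gases at 298.15 K and 1 atm each. A Gibbs free energy of activation adds to the electronic barrier the changes in zero-point energy, thermal enthalpy and, times minus the temperature, entropy. A correction of +13.6 kcal/mol leads from 6.7 kcal/mol in electronic energy to 20.3 kcal/mol in free energy. By itself the entropy term is +13.1 kcal/mol: two molecules that moved freely are one unit at the saddle point, and that motion is now vibration. Over 57 counted reactions of the class: a median of +13.4 kcal/mol, +11.7 kcal/mol to +14.5 kcal/mol for four in five; here it lies inside that range. What to try on a further reaction of the class: add 13.4 kcal/mol, allow a margin of 1.7 kcal/mol; at least four cases in five stayed inside that. Here: 20.1 kcal/mol by the sum, 20.3 kcal/mol by the calculation: 0.2 kcal/mol apart, inside the margin.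

How often such an estimate holds was counted on some computed cases of the class; for further cases it may hold less often.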